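Which bonds have to be made and broken in `CC[C:7]#[N+:4][N-:5]C.CO/[CH:1]=[CH:6]/C>>CC[C:7]1=[N:4][N:5](C)[C@H:6](C)[C@H:1]1OC`, and what sits at the reacting atoms? As drawn, from left to right, this step is a 1,3-dipolar cycloaddition of a nitrile imine to an alkene. Two bonds form, C7-C1 and N5-C6, and no bond breaks outright. C7 and N5 are the two ends of the nitrile imine, and C1 and C6 are the two carbons of the double bond of the alkene. C1-C6 drops to a single bond, and C7-N4, drawn triple in the nitrile imine, is drawn double in the product. The formal charges of the nitrile imine, plus on N4 and minus on N5, are absent from the product as drawn. In the nitrile imine, C7 carries an ethyl group and N5 a methyl group. In the alkene, C1 carries a methoxy group and a hydrogen, C6 carries a methyl group and a hydrogen, and the methoxy and methyl groups stand trans across the double bond. The product is a five-membered ring of C7, N4, N5, C6 and C1, in which C1 and C6 are stereocentres, each with its configuration drawn. Every structure stays as optimised in the gas phase; a solvent model changes the energy alone; all barriers rest on electronic energies from B3LYP-D3(BJ)/def2-SVP; each barrier stands above the separated molecules. For this step a barrier of 6.3 kcal/mol in the gas phase stands beside one of 8.5 kcal/mol in a conductor-like polarizable continuum model of acetonitrile: a change of +2.2 kcal/mol. With 217 steps of this class counted, the barrier shifts by a median of +2.2 kcal/mol, in eight of ten steps by +1.4 kcal/mol to +3.0 kcal/mol; this step, itself counted, lies within that span. For a further step that belongs to this class, the barrier in the gas phase plus 2.2 kcal/mol serves as the estimate of the one in the conductor-like model of acetonitrile; the margin on that is 0.8 kcal/mol (so far does the span reach from its median); the margin speaks of the shift alone and leaves open whether the continuum model is right. Put to this step, the rule gives 6.3 kcal/mol plus 2.2 kcal/mol, or 8.5 kcal/mol: to the tenth the barrier computed in the conductor-like model of acetonitrile; without the 2.2 kcal/mol of the rule the gap is 2.2 kcal/mol.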